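`C[C:9]([CH:1]=[CH2:6])=[CH2:3].NC(=O)[CH:8]=[CH2:5]`

Let us start at the board with the bonds. C6-C5 forms and C3-C8 forms; these are the two new bonds between the diene `[CH2:6]=[CH:1][C:9](=[CH2:3])C` and the acrylamide `[CH2:5]=[CH:8]C(N)=O`. Within the diene, C6-C1 drops to a single bond and C9-C3 drops to a single bond, while C1-C9 rises to a double bond. In the other partner, C5-C8 drops to a single bond. With the labels written in, the whole step is `C[C:9]([CH:1]=[CH2:6])=[CH2:3].NC(=O)[CH:8]=[CH2:5]>>C[C:9]1=[CH:1][CH2:6][CH2:5][C@H:8](C(N)=O)[CH2:3]1`. C9 carries the methyl group and C8 carries the amide group, and the product `CC1=CCC[C@H](C(N)=O)C1` is a ring of six carbons as drawn.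

At the saddle point the reacting atoms form a ring of six atoms, the diene is s-cis, and the approach is exo. We located that saddle point, and the minima on both sides of it, at B3LYP-D3(BJ)/def2-SVP; every other level we bring in is a single point on those same geometries.

Now the questions for the board. How high is the barrier of this step? And how differently does that number read when we take the same structures to the other levels?

A word on convention as we turn to energies: what follows is electronic energy at B3LYP-D3(BJ)/def2-SVP in the gas phase wherever nothing else is named, with each barrier counted from the separated molecules.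

We take the shifts one at a time, in the order that the names on the board suggest. In our calculation, going from B3LYP-D3(BJ)/def2-SVP to B3LYP/6-31G(d)//B3LYP-D3(BJ)/def2-SVP, in electronic energy in the gas phase, raises the barrier, counted from the separated molecules, by 8.1 kcal/mol. Three entries remain on our list, and we go through them in turn. For the next one, going from B3LYP-D3(BJ)/def2-SVP to ωB97X-D/def2-SVP//B3LYP-D3(BJ)/def2-SVP, in electronic energy in the gas phase, raises the barrier, counted from the separated molecules, by 3.9 kcal/mol. Moving along the list, going from B3LYP-D3(BJ)/def2-SVP to ωB97X-D/6-311+G(d,p)//B3LYP-D3(BJ)/def2-SVP, in electronic energy in the gas phase, raises the barrier, counted from the separated molecules, by 6.1 kcal/mol. And to finish the list, going from B3LYP-D3(BJ)/def2-SVP to ωB97X-D/def2-TZVP//B3LYP-D3(BJ)/def2-SVP, in electronic energy in the gas phase, raises the barrier, counted from the separated molecules, by 7.2 kcal/mol.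

That leaves the barriers themselves, which we write in one line under the drawing of the saddle point: as computed, the barrier in electronic energy above the separated molecules in the gas phase, always with the saddle point and the minima on both sides as optimised at B3LYP-D3(BJ)/def2-SVP, comes to 11.8 kcal/mol at B3LYP-D3(BJ)/def2-SVP, 20.0 kcal/mol at B3LYP/6-31G(d), 17.9 kcal/mol at ωB97X-D/6-311+G(d,p), 15.7 kcal/mol at ωB97X-D/def2-SVP and 19.0 kcal/mol at ωB97X-D/def2-TZVP.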